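Three bonds have to change in `CO[C:2]1=[CH:4][CH2:8][CH:3]=[C:7](C)[CH2:6]1>>CO[c:2]1[cH:4][cH:8][cH:3][c:7](C)[cH:6]1.[H][H]`: H8-H6 forms, while H8-C8 and C6-H6 break. The step drawn here, read from left to right, is a loss of dihydrogen from a cyclohexa-1,4-diene to an arene.

The reactant, `CO[C:2]1=[CH:4][CH2:8][CH:3]=[C:7](C)[CH2:6]1`, is a neutral ring of six carbon atoms, and its labels run round the ring in the order C2, C4, C8, C3, C7, C6. The two ring double bonds are drawn at C4-C2 and C7-C3. Between them stand the two methylene carbons, C8 and C6, which lie opposite each other in the ring. Each of these carbons bears two hydrogen atoms, and one of the two is labelled: H8 on C8, H6 on C6. These named atoms are the ones that leave. They end up bonded to each other in the dihydrogen molecule, `[H][H]`, by the new bond H8-H6, and C8 and C6 each keep the remaining hydrogen atom as carbons of the arene `COc1cccc(C)c1`.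

No ring atom enters or leaves in this step: the six carbon atoms of the reactant are the six carbon atoms of the arene, joined in the same sequence. What changes in the ring is the way its bonds are drawn. C8-C4, C8-C3, C2-C6 and C6-C7 are drawn single in the reactant and gain double-bond character in the arene. C4-C2 and C7-C3 are drawn double in the reactant and lose double-bond character in the arene.

C8 and C6 differ in what stands next to them. C6 is joined to C2 and C7, the two ring carbons that carry substituents: a methoxy group sits on C2 and a methyl group on C7. C8 is joined to C4 and C3, each of which carries a single hydrogen atom and no other group. Both substituents pass into the arene unchanged as drawn, where they stand on the ring carbons flanking C6, and C8 lies opposite C6.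

Energies are electronic, at B3LYP-D3(BJ)/def2-SVP in the gas phase, counted from the minimum at the reactant end of the path; how far a bond has come means the share made of its change in Wiberg bond order between the path's two ends. The step has a barrier of 49.2 kcal/mol and a reaction energy of +0.6 kcal/mol. The saddle point in numbers: H8-H6 1.04 Å (bond order 0.43), H8-C8 1.51 Å (bond order 0.46) and C6-H6 1.50 Å (bond order 0.46). There the three forming and breaking bonds have come 48% of their way on the mean; in its class, 113 steps computed alike, the median is 48% and eight of ten lie between 46% and 48%: this step lies at the upper edge of that span, within a point of its end. These steps split at their median reaction energy, -2.4 kcal/mol: the more downhill half has its saddle points at a median of 47%, the other half at 48%: within a point of each other: in this class the two halves do not part; this step is of the less downhill half. Beside two other classes computed alike, from the most downhill on, each with its median reaction energy and the median of how far the bonds have come at its saddle points: 126 steps of the kind a 1,3-dipolar cycloaddition of an azomethine imine to an alkene: -37.4 kcal/mol, 31%; 153 steps of the kind a hetero-Diels-Alder reaction of a heterodiene with an alkene: -28.7 kcal/mol, 36%; this step's own class, 113 steps: -2.4 kcal/mol, 48%. Within 2 points of the median of this step's class: there lie eight of ten or more of its steps, and so much a next step of the class has to allow for.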